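`C[C:8](=[CH2:2])[C:4](C)=[O:5].C1C[CH:6]=[CH:9]1`

C2-C9 and O5-C6 are the bonds to be made in the reaction as drawn, `C[C:8](=[CH2:2])[C:4](C)=[O:5].C1C[CH:6]=[CH:9]1>>C[C:8]1=[C:4](C)[O:5][C@@H:6]2CC[C@@H:9]2[CH2:2]1`. The step drawn here, read from left to right, is a hetero-Diels-Alder reaction of a heterodiene with an alkene. The bonds that give way are double ones: C2-C8, C4-O5 and C9-C6 each drop to a single bond, while C8-C4 rises to a double bond. The heterodiene is a methyl ketone: its carbonyl carbon C4 carries O5, a methyl group and C8, and C8 carries a further methyl group and the methylene end C2. The alkene is cyclobutene, a four-membered ring of C6, C9 and two methylene carbons, with one hydrogen on each of C6 and C9. The two molecules give one product, a bicycle in which a six-membered ring of O5, C4, C8, C2, C9 and C6 is fused to the four-membered ring along C9-C6. In that six-membered ring, O5 is an ether oxygen between C4 and C6, and C2 is a methylene group between C8 and C9. C6 and C9 are stereocentres, each drawn with a defined configuration.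

A reaction energy is the difference between the separate, relaxed molecules of the two sides; one set of geometries, optimised at B3LYP-D3(BJ)/def2-SVP, serves both levels; all energies are electronic energies in the gas phase. For this step the calculation gives a reaction energy of -26.4 kcal/mol at B3LYP/def2-SVP and of -33.1 kcal/mol at B3LYP-D3(BJ)/def2-SVP; the shift is -6.7 kcal/mol. Within the class, over 174 counted steps, the same change of level shifts the reaction energy by -6.8 kcal/mol in the median, by -8.8 kcal/mol to -5.6 kcal/mol in eight of ten; this step is among those counted and lies inside that span. With a further step of this class in hand, take 6.8 kcal/mol off the value at B3LYP/def2-SVP, and the result estimates that step's reaction energy at B3LYP-D3(BJ)/def2-SVP, usually to within 2.0 kcal/mol, that span's farthest reach from its median; the margin tells how well the one level can stand in for the other in this class, not how accurate either is. Applied to this step, the rule turns -26.4 kcal/mol into -33.2 kcal/mol (less 6.8 kcal/mol); the value computed at B3LYP-D3(BJ)/def2-SVP is -33.1 kcal/mol, 0.1 kcal/mol away, inside the margin.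

How often such an estimate holds was counted on some computed cases of the class; for further cases it may hold less often.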